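`C[n:4]1[n:5][n:1][c:9](CC2OCCO2)[n:8]1>>C[N-:4][N+:8]#[C:9]CC1OCCO1.[N:5]#[N:1]`

`CCCC[c:9]1[n:1][n:5][n:4](C)[n:8]1>>CCCC[C:9]#[N+:8][N-:4]C.[N:1]#[N:5]`

As drawn, from left to right, either reaction is a loss of dinitrogen from a 2-substituted tetrazole to a nitrile imine.

The single change between the two structures lies in one group: the 1,3-dioxolan-2-yl member carries a 1,3-dioxolan-2-yl group where the propyl member carries a propyl group. Each reactant is a tetrazole, a ring of five atoms of which four are nitrogen, with a methyl group on N4 and a carbon chain on C9. Within the ring, N4 is bonded to N5 and N8, and C9 to N1 and N8. In both members C9-N1 breaks and N4-N5 breaks; no new bond forms between any two atoms. The ring thereby opens into two fragments. N5 and N1 leave as dinitrogen, drawn with a triple bond. The other fragment is the nitrile imine, with C9 triple-bonded to N8, a formal positive charge on N8 and a formal negative charge on N4, which keeps its methyl group. The changed group stands not on a reacting atom but on a neighbour of one: its attaching carbon lies two bonds from C9, across a methylene. The 1,3-dioxolan-2-yl group, a saturated ring of five atoms with two oxygens, is attached through the carbon between those oxygens; the propyl group is an unbranched chain of three carbons.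

Both members' barriers are counted from the reactant at its lowest located minimum; the barriers are given at B3LYP-D3(BJ)/def2-SVP, in the gas phase, all of them; at 1.0 kcal/mol or less a gap counts as too close to call; no structure is optimised anew for the other kind of energy: geometries and harmonic frequencies are those of B3LYP-D3(BJ)/def2-SVP; 298.15 K and 1 atm, ideal gas, are the conditions of the free energies. In electronic energy the calculation gives 42.7 kcal/mol for the 1,3-dioxolan-2-yl member and 44.0 kcal/mol for the propyl member, a gap of 1.3 kcal/mol with the 1,3-dioxolan-2-yl member as the lower. In free energy the barrier is 38.6 kcal/mol for the 1,3-dioxolan-2-yl member and 39.7 kcal/mol for the propyl member; the 1,3-dioxolan-2-yl member's is the lower by 1.1 kcal/mol. With the change of the kind of energy the 1,3-dioxolan-2-yl member's barrier moves by -4.1 kcal/mol and the propyl member's by -4.3 kcal/mol; the gap between the two, counted as the propyl member's barrier less the 1,3-dioxolan-2-yl member's, changes from +1.3 kcal/mol to +1.1 kcal/mol, by 0.2 kcal/mol. Over 46 counted pairs, made of 46 reactions of this class, a gap moves by 0.2 kcal/mol in the median where a barrier moves by 4.7 kcal/mol (sizes alone), and by 0.6 kcal/mol or less in eight pairs of ten; of the 30 pairs whose gap is called in electronic energy, the order in free energy is the same in 25, the reverse in none and too close to call in 5; this pair is among those counted. As for a further pair of this class, carry the gap over from electronic energy to free energy unchanged and allow 0.6 kcal/mol, which covers eight cases of ten; against a gap's 0.2 kcal/mol, a barrier's own median move is 4.7 kcal/mol: twice as much or more; none of these numbers says how accurate the harmonic treatment is. With 0.2 kcal/mol, the move of this pair's gap lies within the allowance of 0.6 kcal/mol; the pair's order holds: the 1,3-dioxolan-2-yl member has the lower barrier in electronic energy and in free energy.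

How often such an estimate holds was counted on some computed cases of the class; for further cases it may hold less often.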